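The reacting carbons in `C[C:7]([CH3:2])=[CH:3][N-:6][N+:8]#[C:4]c1ccccc1F>>C[C:7](=[CH2:2])/[CH:3]=[N:6]\[N:8]=[CH:4]\c1ccccc1F` are C2, one of two methyl carbons on C7, and C4, which carries an ortho-fluorophenyl group. The step drawn here, read from left to right, is a [1,6] shift of hydrogen from a methyl group, cis to the dipole on the far carbon of the vinyl group, to the nitrile carbon of an N-vinyl nitrile imine, giving an azine. This shift is one of two rival steps of this nitrile imine, and this calculation does not show it to beat the other, ring closure to a 4H-pyrazole. The reactant is an overall neutral molecule with two formal charges side by side: N6 carries the negative charge, N8 carries the positive charge, and a triple bond joins N8 to C4. On its other side N6 is bonded to C3, a carbon with one hydrogen and a double bond to C7. C2 holds three hydrogens, H2 among them. The product is an azine with no formal charges. On this side H2-C4 is the new bond and H2-C2 is gone. C2 is a methylene end with two hydrogens. C2-C7 rises to a double bond. C7-C3 drops to a single bond, and C3-N6 rises to a double bond. N8-C4 is drawn as a double bond. C4 bears the former H2 and the ortho-fluorophenyl group as its two substituents, and C7 bears a methyl group beside the methylene end. Reaction energies are differences between the reactant and the product, each at its lowest located minimum; the comparison is of electronic energies in the gas phase; both levels are run on one set of geometries, from B3LYP-D3(BJ)/def2-SVP. At B3LYP-D3(BJ)/def2-SVP this step's reaction energy is -20.3 kcal/mol; at B3LYP-D3(BJ)/def2-TZVP it is -21.4 kcal/mol: a shift of -1.1 kcal/mol. Over 99 counted steps of this class, the median shift is -1.4 kcal/mol and eight of ten fall between -1.9 kcal/mol and -0.7 kcal/mol; among those counted, this step lies inside that span. Given a further step of the class, its reaction energy at B3LYP-D3(BJ)/def2-SVP less 1.4 kcal/mol stands for the one at B3LYP-D3(BJ)/def2-TZVP, give or take 0.7 kcal/mol (how far that span reaches from its median); such a margin covers the move from one level to the other and says nothing of the error left at the second. This step by the rule: -20.3 kcal/mol less 1.4 kcal/mol comes to -21.7 kcal/mol, where B3LYP-D3(BJ)/def2-TZVP gives -21.4 kcal/mol, a gap of 0.3 kcal/mol, inside the margin; if the 1.4 kcal/mol is left out, the gap comes to 1.1 kcal/mol.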